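On the whiteboard we have `C#C[CH:13](/[N:4]=[CH:6]\C)[CH3:9]>>C#C[C-:13]=[N+:4]=[CH:6]C.[CH4:9]`, and under it `O=C1N[CH2:1][C:10](=O)[CH2:7][C:2]1=O>>O=C1N[CH2:1][C:2]1=O.O=[C:10]=[CH2:7]`.

We begin with the first reaction and read what goes in. The reactant `C#C[CH:13](/[N:4]=[CH:6]\C)[CH3:9]` is an open chain. At its centre sits C13, a carbon with four different neighbours: the hydrogen H13, the methyl carbon C9, the nitrogen N4, and an ethynyl group that carries a terminal hydrogen. N4 is doubly bonded to C6, which is the imine of the molecule. C6 bears one hydrogen and a methyl group of its own.

Now the changes. Two bonds break, and each of them is a bond of C13: C13-H13 breaks and C9-C13 breaks. One bond forms: C9-H13 forms, and the methyl group leaves with the hydrogen that stood next to it on the same carbon. What comes off is methane, `[CH4:9]`. What remains is `C#C[C-:13]=[N+:4]=[CH:6]C`. In it C13 keeps the ethynyl group and N4 and nothing else, C13-N4 rises to a double bond, and the drawing puts a negative formal charge on C13 and a positive one on N4. The nitrogen now stands between two double bonds, one to each carbon neighbour. At the saddle point C9, H13 and C13 form a ring of three atoms; C13-N4, which gains double-bond character, lies outside that ring.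

Each barrier is counted from the minimum at the reactant end of the path; all stand at ωB97M-V/def2-TZVP on geometries from B3LYP-D3(BJ)/def2-SVP in the gas phase. Zero-point and thermal terms come from a frequency calculation at B3LYP-D3(BJ)/def2-SVP, at 298.15 K. The barrier of the first reaction, kind by kind, in kcal/mol: 80.6 (electronic energy), 75.3 (with zero-point energy), 75.9 (enthalpy), 74.5 (free energy, harmonic, 1 atm), 74.6 (free energy, low modes after Grimme, 1 M).

We move to the second reaction. The reactant `O=C1N[CH2:1][C:10](=O)[CH2:7][C:2]1=O` is a six-membered ring with one nitrogen in it and three carbonyl groups on it. We walk round from the nitrogen, which bears a hydrogen: the methylene C1, the ketone carbon C10, the methylene C7, the ketone carbon C2, and then the amide carbonyl carbon, which is bonded to the nitrogen again. C2 and the amide carbon are neighbours, two carbonyl groups side by side.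

The changes here are all among carbons. C1-C10 breaks and C7-C2 breaks, and that frees C10 and C7 from the ring, still joined to each other. C7-C10 rises to a double bond, and with the oxygen that C10 already carries the fragment is ketene, `O=[C:10]=[CH2:7]`. C1-C2 forms, and the two carbons that the fragment leaves are joined. The remainder, `O=C1N[CH2:1][C:2]1=O`, is a four-membered ring. It holds the nitrogen, C1, C2 and the amide carbon, and its two carbonyl groups are still adjacent. Every hydrogen stays on the atom where it started. At the saddle point the reacting atoms C1, C10, C7 and C2 form a ring of four atoms.

For the second reaction, in kcal/mol: 84.4 in electronic energy, 80.4 with zero-point energy, 80.9 as an enthalpy, 80.4 as a free energy (harmonic, 1 atm), 80.1 as a free energy (low modes after Grimme, 1 M). From 1 atm to 1 M neither free-energy barrier moves: in each reaction one species becomes one saddle point. The low modes' treatment after Grimme moves the first reaction's barrier by +0.1 and the second's by -0.3 kcal/mol in the last step, apart from the standard state.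

Now we look at the two drawings side by side. Each sheds a small neutral molecule, methane in the first reaction and ketene in the second reaction. The skeleton of the first reaction is an open chain and stays one; in the second reaction a ring contracts by two carbons. The nitrogen of the first reaction is an imine nitrogen that ends with a formal positive charge; the nitrogen of the second reaction is an amide nitrogen, and all its bonds are drawn alike on the two sides of the arrow. Oxygen is absent from the first reaction and stands three times in the second reaction.

Sorting the two by what moves, in the first reaction a hydrogen is among the atoms whose bonds form or break, in the second reaction none is; both start from one molecule and end as more than one. For the reaction that gives methane and the reaction that gives ketene, the second reaction's barrier is the higher in both: by 3.8 kcal/mol in electronic energy and by 5.5 kcal/mol in free energy (low modes after Grimme, 1 M), a gap wider by 1.7 kcal/mol. Between the open-chain imine and the ring with three carbonyl groups, adding zero-point energy moves the first reaction's barrier by -5.3 and the second reaction's by -4.0 kcal/mol: the first reaction's step is the lower by 1.3 kcal/mol.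

We count the bonds to hydrogen off the drawings. The imine has one on the ethynyl end, one at the central carbon, one at the imine carbon and three on each of two methyl groups, nine altogether. The ring compound has one on nitrogen and two on each of two methylene groups, five altogether. In the computed spectra, the first reaction has nine modes above 2,500 cm-1 in the reactant and eight at the saddle point; the second has five and five; in both the first count equals the number of bonds to hydrogen atoms. On the way to methane C13-H13 breaks. Split by region of the spectrum, the modes above 2,500 cm-1 move the first reaction's barrier by -4.0 and the second's by +0.6 kcal/mol: the first reaction's part is the lower by 4.6 kcal/mol; all other modes together move the first's by -1.3 and the second's by -4.6 kcal/mol. With a hydrogen travelling where methane leaves and every hydrogen at rest where ketene leaves, the zero-point step is the lower where a hydrogen is among the atoms whose bonds form or break, as in 78 of 100 pairs of this kind. In the first reaction the bond to hydrogen that is being broken has lost its stiff stretch at the saddle point: that motion has become the way over the barrier; half a quantum of a stretch near 3,000 cm-1, some 4 kcal/mol, is no longer there to be paid.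

For the methane-forming reaction among its relatives, -5.3 kcal/mol is the first reaction's zero-point step; the 830 reactions from one molecule, where a hydrogen goes from carbon to carbon, have a median of -3.7, with the first tenth at -5.2 and the last at -2.7 kcal/mol: it lies below the first. And for the ketene-forming reaction among its own, -4.0 kcal/mol is the second reaction's zero-point step; the 2,894 reactions from one molecule with no hydrogen among the atoms whose bonds form or break, whose changing bonds close a ring of four, have a median of -1.9, with the first tenth at -3.3 and the last at -0.8 kcal/mol: it lies below the first.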